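I start where the forecaster started. It could see the structures, the bonds that change, the level and the medium. It could see no number from the calculation. So I read the drawing first.

The reaction is `CC(C)(C)[C:3]#[N+:4][S-:1].FC(F)(F)[C:8]#[CH:6]>>CC(C)(C)[c:3]1[n:4][s:1][cH:6][c:8]1C(F)(F)F`. As drawn, from left to right, this step is a 1,3-dipolar cycloaddition of a nitrile sulfide to an alkyne. Partner A is `CC(C)(C)[C:3]#[N+:4][S-:1]`, which bears S1, C3 and N4, and partner B is `[CH:6]#[C:8]C(F)(F)F`, which bears C6 and C8. C3 bears the tert-butyl group. C8 bears the trifluoromethyl group, and C6 bears a hydrogen. Two bonds must form: C3-C8 and S1-C6. The product is a five-membered ring.

Now the forecast, told as a forecast. The forecaster reasoned that the dipole is reactive. It expected a strongly exothermic step, so the transition state should come early. Both forming bonds should then still be long. The forecaster thought that large, soft sulfur could reach C6 from far away. S1-C6 should therefore be the longer of the two. The forecaster expected a shorter C3-C8 between the smaller carbon atoms. It argued that the tert-butyl group and the trifluoromethyl group would meet at that forming bond. It reasoned that this penalty would stretch C3-C8 somewhat and raise the barrier. It concluded that an intrinsically easy addition would be balanced against that penalty in the barrier.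

Now I turn to the calculation and take one bond at a time. I begin with the carbon-carbon contact. The optimised saddle point has C3-C8 measuring 2.52 Å at the transition state. The forecast of 2.30 Å for C3-C8 is 0.22 Å shorter than the calculated value.

Next comes the sulfur contact. The same structure has S1-C6 measuring 2.56 Å. The forecast of 2.60 Å for S1-C6 is 0.04 Å longer than the calculated value and counts as a hit.

I need a yardstick for those two distances. The finished ring supplies it, with C3-C8 measuring 1.45 Å at the product end of the path and S1-C6 measuring 1.71 Å.

Lengths alone leave me short of a scale for progress, so I move to bond orders. Charges are IAO charges and bond orders are Wiberg bond orders in the IAO basis, at B3LYP-D3(BJ)/def2-SVP. The new contacts carry a C3-C8 bond order of 0.18 at the transition state and an S1-C6 bond order of 0.29. The two drawn triple bonds show a C3-N4 bond order of 2.26 and a C8-C6 bond order of 2.58.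

Now I put those on a percentage scale. C3-C8 has covered 15% of the way to its product bond order. S1-C6 has covered 22% of the way to its product bond order. On average the two forming bonds stand at 19% of their change in bond order. The pair also has a synchronicity of 0.82 at the transition state. Along the path the bonds change in one stage. On the position of the saddle point along the path, the blind forecast that the transition state would be early holds: this is an early transition state.

Charge is the next thing I check. Partner A has given up 0.16 e of charge at the transition state, and partner B has taken up 0.16 e of charge at the transition state.

That leaves the energy, and I fix the convention first. What follows is electronic energy at ωB97M-V/def2-TZVP on geometries from B3LYP-D3(BJ)/def2-SVP in the gas phase wherever nothing else is named, with each barrier counted from the complex of the two partners. I take the whole path before its summit. Between its two ends the calculation gives a -81.3 kcal/mol reaction energy in electronic energy between the minima at the two ends of the path at ωB97M-V/def2-TZVP//B3LYP-D3(BJ)/def2-SVP in the gas phase.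

Then I split the climb into its parts. The 9.8 kcal/mol of electronic energy to distort partner A, the 11.9 kcal/mol of electronic energy to distort partner B and the electronic interaction energy of -19.3 kcal/mol between them add up to the barrier of 2.4 kcal/mol in electronic energy above the separated molecules at B3LYP-D3(BJ)/def2-SVP in the gas phase.

I add two shifts next. Going from the gas phase to the SMD (solvation model based on density) continuum model of toluene at B3LYP-D3(BJ)/def2-SVP, in electronic energy, raises the barrier, counted from the separated molecules, by 2.8 kcal/mol. Going from the gas phase to the SMD (solvation model based on density) continuum model of acetonitrile at B3LYP-D3(BJ)/def2-SVP, in electronic energy, raises the barrier, counted from the separated molecules, by 4.3 kcal/mol.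

I return to the complex of the two partners for the number I have been heading toward. The calculation gives a barrier in electronic energy above the complex of the two partners at ωB97M-V/def2-TZVP//B3LYP-D3(BJ)/def2-SVP in the gas phase that comes to 15.5 kcal/mol. The blind forecast of 13.0 kcal/mol for the barrier in electronic energy above the complex of the two partners at ωB97M-V/def2-TZVP//B3LYP-D3(BJ)/def2-SVP in the gas phase lies 2.5 kcal/mol under the calculated value.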